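Let us read the board from left to right: `CC(C)(C1CCC1)[C:4]#[CH:7].C[B:6](Cl)[Cl:2]>>CC(C)(C1CCC1)/[C:4](=[CH:7]/[Cl:2])[B:6](C)Cl`. C7 is the terminal alkyne carbon and carries one hydrogen. Its neighbour C4 carries a carbon with no hydrogen on it. That carbon bears two methyl groups and a four-membered ring. B6 carries a methyl group and two chlorine atoms, and one of these is Cl2. Partner A is `[CH:7]#[C:4]C(C)(C)C1CCC1`, which bears C4 and C7, and partner B is `C[B:6](Cl)[Cl:2]`, which bears Cl2 and B6.

The step drawn here, read from left to right, is a haloboration of an alkyne, boron and the halogen adding to one side over four centres.

Comparing the two sides, we see that C4-B6 forms, C7-Cl2 forms, B6-Cl2 breaks and C4-C7 drops to a double bond. The hydrogen stays on C7, and the methyl group and the second chlorine stay on B6.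

Now the open questions. Does all of this happen in a single passage, or does something stop on the way? Of the two new bonds, which one runs ahead? Does Cl2 leave B6 in step with its arrival at C7? Which partner hands charge to the other?

Let us turn to the saddle point. The optimised structure has 1.72 Å for C4-B6 and 2.42 Å for C7-Cl2 and 1.97 Å for B6-Cl2 at the transition state. For the bond that breaks, the starting value is B6-Cl2 measuring 1.77 Å at the reactant end of the path. The two new bonds end up with C4-B6 measuring 1.58 Å at the product end of the path and C7-Cl2 measuring 1.76 Å.

To say how far each bond has come, we need a scale: by bond order is meant the Wiberg bond order in the IAO basis, by charge the IAO charge, at B3LYP-D3(BJ)/def2-SVP. C4-B6 has covered 66% of the way to its product bond order at the transition state. The same scale says that C7-Cl2 has covered 24% of the way to its product bond order, and B6-Cl2 has covered 38% of the way to its product bond order. Along the path C7-Cl2 lags behind C4-B6, and along the path C7-Cl2 and B6-Cl2 change together. Along the path the bonds change in one stage. On average the three forming and breaking bonds stand at 43% of their change in bond order at the transition state, and this is a central transition state.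

Which partner gives electrons? In the calculation, partner A has given up 0.31 e of charge at the transition state, and partner B has taken up 0.31 e of charge at the transition state. At the alkyne end we read -0.26 e on C7 at the reactant end of the path beside -0.01 e on C7 at the transition state. And the two orbital pairings? The gap from the HOMO of partner B to the LUMO of partner A at B3LYP-D3(BJ)/def2-SVP, 9.7 eV, is larger than the gap from the HOMO of partner A to the LUMO of partner B at B3LYP-D3(BJ)/def2-SVP, 6.1 eV.

Only now do we ask about energies. Here the level is ωB97M-V/def2-TZVP//B3LYP-D3(BJ)/def2-SVP in the gas phase, energies are told in electronic energy and a barrier is measured from the separated molecules, save where something else is named. How high is the pass? The calculation gives a barrier of 19.2 kcal/mol above the separated molecules, in electronic energy at ωB97M-V/def2-TZVP//B3LYP-D3(BJ)/def2-SVP in the gas phase. What does it cost to bend each partner into shape, and what comes back from their contact? The 18.6 kcal/mol of electronic energy to distort partner A, the 31.3 kcal/mol of electronic energy to distort partner B and the electronic interaction energy of -34.6 kcal/mol between them add up to the barrier of 15.3 kcal/mol in electronic energy above the separated molecules at B3LYP-D3(BJ)/def2-SVP in the gas phase. Where does the step end? Beyond the saddle point lies a -10.0 kcal/mol reaction energy between the separate, relaxed molecules of the two sides, in electronic energy at ωB97M-V/def2-TZVP//B3LYP-D3(BJ)/def2-SVP in the gas phase.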